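Faced with `c1(c2c(c(c(cn2c(c(C(=O)O)c1)=O)F)N1CC[C@H]([N:6](CCC[CH2:9][Br:3])CC)C1)C)C1CC1>>Cc1c2c(C3CC3)cc(c(=O)n2cc(c1N1CC[C@@H](C1)[N+:6]1([CH2:9]CCC1)CC)F)C(O)=O.[Br-:3]`, the forecaster thought that charge would separate, with a neutral molecule giving an ion pair in the gas phase. The drawing shows a displacement of bromide by an amine of the same chain, which closes a ring. You can read the changes off the drawing: N6-C9 forms and C9-Br3 breaks. The product carries a new five-membered ring. The nitrogen of that ring bears a formal positive charge, and the other product is the bromide anion.

How high should the barrier be? The forecaster argued that separating charge in the gas phase would cost energy. What might pay some of that cost? It reasoned that N6 would be a fairly good nucleophile. A primary carbon at C9 should also help, and bromide should be a good leaving group. The forecaster thought the tether would make the ring closure easy. The forecaster assumed the tether would bend the attack somewhat away from a straight line, and it expected a slight penalty from that. The bromide should stay close to the positive nitrogen, and the forecaster reasoned that this attraction would help.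

What about the two changing bonds at the saddle point? The forecaster expected C9-Br3 to be stretched beyond its normal length. It reasoned that N6-C9 would need substantial bond formation to pay for ionisation in the gas phase.

Now you turn to the calculation. The structures and energies stem from a neural network potential named OrbMol v2. Counting starts at the minimum at the start of the path, with gas-phase electronic energy.

How high is the climb, then? The calculation arrives at a 26.0 kcal/mol barrier. The blind guess of 23.0 kcal/mol for the barrier lay 3.0 kcal/mol too low. And what separates the two sides of the step? Next comes a -0.1 kcal/mol reaction energy, from the first minimum to the last, where the products stay together as an ion pair. The path was followed from a single initial conformer.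

Take the bond that breaks. The reactant has a C9-Br3 length of 1.95 Å at the path's reactant end, and the saddle point shows C9-Br3 of length 2.53 Å in the transition structure. The guess of 2.60 Å for C9-Br3 proved 0.07 Å too long. GFN2-xTB provided the bond orders, of Wiberg's kind. You then find a bond order of 0.52 for C9-Br3 at the saddle beside a bond order of 0.36 for N6-C9.

Turn now to the bond that forms. The product has N6-C9 at 1.53 Å in the path's last minimum, and the saddle point shows N6-C9 of length 2.00 Å at the saddle. The guess of 2.03 Å for N6-C9 turned out 0.03 Å too long. The potential approximates ωB97M-V/def2-TZVPD.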